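`COC/[CH:2]=[CH:5]/[CH2:8][Se@:3](C)=[O:7]`

Start with what hangs on the allyl unit. C8 is a methylene carbon bonded to Se3, and Se3 also carries a methyl group and a double-bonded oxygen, O7. C5 and C2 are the two alkene carbons: C5 carries a hydrogen, while C2 carries a hydrogen and a methoxymethyl group. Drawn out, the step is `COC/[CH:2]=[CH:5]/[CH2:8][Se@:3](C)=[O:7]>>COC[C@H:2]([CH:5]=[CH2:8])[O:7][Se:3]C`.

As drawn, from left to right, this step is a [2,3]-sigmatropic rearrangement of an allylic sulfoxide or selenoxide (the Mislow-Evans type).

Reading across the arrow, C2-O7 forms and C8-Se3 breaks. C5-C8 rises to a double bond, C2-C5 drops to a single bond, and Se3-O7 drops to a single bond. The methoxymethyl group therefore ends up on the carbon that holds the oxygen, next to a vinyl group.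

The saddle point and the minima on both sides were optimised at B3LYP-D3(BJ)/def2-SVP, and each of the other levels here is a single point on those structures. At the saddle point the reacting atoms form a ring of five atoms. How high is the barrier for this step? How far does that number differ from one level to the next? And what does each level give for the reaction energy?

Unless something else is named, an energy here is an electronic energy at B3LYP-D3(BJ)/def2-SVP in the gas phase and a barrier is counted from the reactant at its lowest located minimum. The step carries a 7.2 kcal/mol barrier in electronic energy above the reactant at its lowest located minimum at B3LYP-D3(BJ)/def2-SVP in the gas phase. Across the arrow, the calculation has a reaction energy that comes to -16.7 kcal/mol in electronic energy between the reactant and the product, each at its lowest located minimum at B3LYP-D3(BJ)/def2-SVP in the gas phase.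

Now the single points, taken one basis set after another and then one functional after another. The opening single point has an 8.0 kcal/mol barrier in electronic energy above the reactant at its lowest located minimum at B3LYP/6-31G(d)//B3LYP-D3(BJ)/def2-SVP in the gas phase. For the whole step it returns a reaction energy that comes to -18.7 kcal/mol in electronic energy between the reactant and the product, each at its lowest located minimum at B3LYP/6-31G(d)//B3LYP-D3(BJ)/def2-SVP in the gas phase. With B3LYP-D3(BJ)/def2-SVP as the reference, B3LYP/6-31G(d)//B3LYP-D3(BJ)/def2-SVP moves the barrier, counted from the reactant at its lowest located minimum, by no more than 0.8 kcal/mol, in electronic energy in the gas phase: the two values count as about the same.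

Next comes a 9.6 kcal/mol barrier in electronic energy above the reactant at its lowest located minimum at B3LYP-D3(BJ)/def2-TZVP//B3LYP-D3(BJ)/def2-SVP in the gas phase. Across the arrow stands a reaction energy that comes to -10.9 kcal/mol in electronic energy between the reactant and the product, each at its lowest located minimum at B3LYP-D3(BJ)/def2-TZVP//B3LYP-D3(BJ)/def2-SVP in the gas phase. With B3LYP-D3(BJ)/def2-SVP as the reference, B3LYP-D3(BJ)/def2-TZVP//B3LYP-D3(BJ)/def2-SVP gives a barrier, counted from the reactant at its lowest located minimum, that is 2.4 kcal/mol higher, in electronic energy in the gas phase.

A further single point gives a 14.7 kcal/mol barrier in electronic energy above the reactant at its lowest located minimum at M06-2X/def2-TZVP//B3LYP-D3(BJ)/def2-SVP in the gas phase. Its counterpart for the whole step is a reaction energy that comes to -15.2 kcal/mol in electronic energy between the reactant and the product, each at its lowest located minimum at M06-2X/def2-TZVP//B3LYP-D3(BJ)/def2-SVP in the gas phase. With B3LYP-D3(BJ)/def2-SVP as the reference, M06-2X/def2-TZVP//B3LYP-D3(BJ)/def2-SVP gives a barrier, counted from the reactant at its lowest located minimum, that is 7.5 kcal/mol higher, in electronic energy in the gas phase.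

The final single point gives a 12.4 kcal/mol barrier in electronic energy above the reactant at its lowest located minimum at PBE0-D3(BJ)/def2-TZVP//B3LYP-D3(BJ)/def2-SVP in the gas phase. With it comes a reaction energy that comes to -10.0 kcal/mol in electronic energy between the reactant and the product, each at its lowest located minimum at PBE0-D3(BJ)/def2-TZVP//B3LYP-D3(BJ)/def2-SVP in the gas phase. With B3LYP-D3(BJ)/def2-SVP as the reference, PBE0-D3(BJ)/def2-TZVP//B3LYP-D3(BJ)/def2-SVP gives a barrier, counted from the reactant at its lowest located minimum, that is 5.2 kcal/mol higher, in electronic energy in the gas phase.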